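The reactant `C=[C:3](/[C:4](N)=[CH:1]\[OH:7])[CH2:9]O` can be read as a chain of reacting atoms. O7 carries H7 and is bonded to C1. C1 is double-bonded to C4, which bears an amino group. C4 is single-bonded to C3, and C3 carries both a terminal methylene group and the hydroxymethyl carbon C9. On the product side stand `O[CH3:9]` and `C=[C:3]=[C:4](N)[CH:1]=[O:7]`. Between the two drawings C9-H7 forms, while O7-H7 breaks and C9-C3 breaks. C1-O7 rises to a double bond, C4-C1 drops to a single bond, and C4-C3 rises to a double bond. The reacting atoms H7, O7, C1, C4, C3 and C9 close a ring of six atoms at the transition state.

The forecaster reasoned that the groups pull in opposite directions. It thought that turning the enol into a carbonyl group should help, and that the amino group on C4 should stabilise the emerging product. Against this, the forecaster argued that the cumulated diene would be costly and that methanol would be a poor leaving fragment. The forecaster concluded that much of the carbon-carbon cleavage would have to be paid for before any relief, and it expected a barrier of the size that it thought usual for a thermal fragmentation of this type. For the geometry, the forecaster expected a long C9-C3 separation and a C9-H7 contact that would still be stretched. It inferred that C9-C3 would be further along than C9-H7 at the saddle point.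

The saddle point and the energies are the RGD1 data set's: electronic energies at B3LYP-D3/TZVP in the gas phase, each side as the set optimised it, each molecule on its own. The set assigned the saddle point to this reaction with a trained classifier and reports no path followed from it at a DFT level. Bond orders (Wiberg, IAO basis) and IAO charges are ours, at B3LYP-D3(BJ)/def2-SVP on the set's geometries.

The optimised saddle point has C9-H7 at 1.38 Å and O7-H7 at 1.27 Å and C9-C3 at 2.23 Å at the transition state. For the new bond to hydrogen, the forecast of 1.48 Å for C9-H7 came out 0.10 Å too long, which counts as a hit. The forecast of 2.10 Å for C9-C3 came out 0.13 Å too short, which counts as a hit. How far has each bond come in bond order? The Wiberg analysis finds that C9-H7 has made 44% of its change in bond order, and that C9-C3 has made 66% of its change in bond order. The bond from oxygen to hydrogen completes the set: O7-H7 has made 53% of its change in bond order. Across the set, the three forming and breaking bonds have made 54% of their change in bond order on average, and the transition state is central. Now the two bonds at C9. The blind forecast that C9-C3 would be further along than C9-H7 at the transition state holds: at the transition state, C9-C3 is further along than C9-H7; by the shares of their change, 66% for C9-C3 and 44% for C9-H7.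

What remains is the energy. The calculation gives a barrier of 66.4 kcal/mol above the reactant. As to its height, the blind forecast of 39.0 kcal/mol for the barrier came out 27.4 kcal/mol too low. Comparing the two sides yields a reaction energy that comes to 17.2 kcal/mol. For the back reaction the same data give a 49.1 kcal/mol reverse barrier above the separate products.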